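Start with what is on the page: `CO[C:6](=[CH2:4])[O:9][CH2:8][C:3](c1ccccc1Cl)=[CH2:7]>>CO[C:6]([CH2:4][CH2:7][C:3](c1ccccc1Cl)=[CH2:8])=[O:9]`. Here C6 carries a methoxy group and O9, C3 carries the 2-chlorophenyl ring, and C4, C7 and C8 are plain methylene carbons. The partner reaction swaps that ring for a dimethylcarbamoyl group on C3: `CO[C:6](=[CH2:4])[O:9][CH2:8][C:3](C(=O)N(C)C)=[CH2:7]>>CO[C:6]([CH2:4][CH2:7][C:3](C(=O)N(C)C)=[CH2:8])=[O:9]`. In both, C4-C7 forms and O9-C8 breaks, while C6-O9 rises to a double bond and C4-C6 drops to a single bond. On the allyl side, C8-C3 rises to a double bond and C3-C7 drops to a single bond. The changed group stands on none of the atoms that gain or lose a bond. It sits on C3, which is joined to both C7 and C8, so it is right next to the action.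

The forecaster reasoned that the difference would be mainly electronic. It reasoned that a strongly nucleophilic C4 should attack a more electrophilic C7 with greater ease. The forecaster thought the dimethylcarbamoyl group would conjugate with the double bond between C3 and C7 and pull electron density from C7. It also expected the new double bond between C3 and C8 to feel that conjugation already at the transition state. The 2-chlorophenyl ring was expected to be a weak acceptor twisted out of conjugation by its ortho chlorine. The forecaster concluded that the dimethylcarbamoyl member would have the lower barrier. It thought the group's place one atom from the forming bond would limit the gap, and it guessed a figure for that gap.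

Unless something else is named, an energy here is an electronic energy at ωB97M-V/def2-TZVP on geometries from B3LYP-D3(BJ)/def2-SVP in the gas phase and a barrier is counted from the reactant at its lowest located minimum. The blind forecast that the dimethylcarbamoyl member would have the lower barrier holds: the barrier in electronic energy above the reactant at its lowest located minimum at ωB97M-V/def2-TZVP//B3LYP-D3(BJ)/def2-SVP in the gas phase for the 2-chlorophenyl member, 23.1 kcal/mol, is higher than that for the dimethylcarbamoyl member, 21.8 kcal/mol. On the size of the gap, the blind forecast of 2.0 kcal/mol for the gap by which the dimethylcarbamoyl member would lie below the other, both barriers taken in electronic energy above the reactant at its lowest located minimum at ωB97M-V/def2-TZVP//B3LYP-D3(BJ)/def2-SVP in the gas phase, came out 0.7 kcal/mol too large, which counts as a hit. Side by side, the barrier in electronic energy above the reactant at its lowest located minimum at ωB97M-V/def2-TZVP//B3LYP-D3(BJ)/def2-SVP in the gas phase of the 2-chlorophenyl member lies 1.3 kcal/mol above that of the dimethylcarbamoyl member.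

Now the two transition states, one bond at a time. The new bond lands on C7, next to the changed group. C4-C7 at the transition state of the 2-chlorophenyl member, 2.42 Å, is longer than that bond at the transition state of the dimethylcarbamoyl member, 2.28 Å. Bond orders are Wiberg bond orders in the IAO basis, at B3LYP-D3(BJ)/def2-SVP. By that count, C4-C7 stands at 27% of its change in bond order at the transition state of the 2-chlorophenyl member, while C4-C7 stands at 32% of its change in bond order at the transition state of the dimethylcarbamoyl member.

The breaking bond sits at C8, on the other side of C3. O9-C8 at the transition state of the dimethylcarbamoyl member, 1.72 Å, is shorter than that bond at the transition state of the 2-chlorophenyl member, 1.81 Å. The share of its change in bond order that O9-C8 has made at the transition state of the dimethylcarbamoyl member, 36%, is smaller than that at the transition state of the 2-chlorophenyl member, 43%. At the transition state of the dimethylcarbamoyl member, O9-C8 and C4-C7 are about equally far along. The transition state is early in both members.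

Now the end of the step, where C6 is an ester carbon and C3 keeps its group on the new double bond to C8. The reaction energy in electronic energy between the reactant and the product, each at its lowest located minimum at ωB97M-V/def2-TZVP//B3LYP-D3(BJ)/def2-SVP in the gas phase for the 2-chlorophenyl member, -37.7 kcal/mol, is higher than that for the dimethylcarbamoyl member, -39.1 kcal/mol.

And the C4-C7 distance at the transition state, does it go along with the barrier?

In this pair the lower barrier in electronic energy above the reactant at its lowest located minimum at ωB97M-V/def2-TZVP//B3LYP-D3(BJ)/def2-SVP in the gas phase goes with the shorter C4-C7 distance at the transition state.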